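Let us start with what is drawn on the board, `CO[C:7](=[CH2:2])[O:5][CH2:8]/[CH:1]=[CH:9]/C(C)(C)C`. C7 carries a methoxy group, the terminal methylene C2 through a double bond, and the oxygen O5. O5 is tied to the methylene C8, C8 to C1, and C1 is doubly bonded to C9, which bears a tert-butyl group. Counting along the chain, we go C2, C7, O5, C8, C1, C9: six atoms with a double bond at each end.

In the product, `CO[C:7]([CH2:2][C@H:9](C(C)(C)C)[CH:1]=[CH2:8])=[O:5]`, the ends have joined. C2-C9 forms and O5-C8 breaks. C7-O5 rises to a double bond, so the ester carbonyl appears, and C8-C1 rises to a double bond, giving the terminal vinyl group. C2-C7 drops to a single bond, and C1-C9 drops to a single bond. C9, with its tert-butyl group, a hydrogen, the vinyl group and the new link to C2, has four different neighbours and is a stereocentre in the product.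

At the saddle point the reacting atoms form a ring of six atoms, and the optimised structure has it as a chair. That saddle point and the minima on both sides were optimised at B3LYP-D3(BJ)/def2-SVP in the gas phase, and every other level we bring in is a single point on those geometries.

So here are our questions. How high is the barrier at the level of the geometries? What does each of the other levels make of the same step? And how many kilocalories lie between their answers?

Before any energy goes on the board, we fix the convention: barriers are counted from the reactant at its lowest located minimum; unless something else is named they are given in electronic energy, in the gas phase, at B3LYP-D3(BJ)/def2-SVP.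

Now the barriers, taken level by level as we wrote their names: on the geometries optimised at B3LYP-D3(BJ)/def2-SVP, the saddle point's and those of the minima on both sides, the barrier in electronic energy above the reactant at its lowest located minimum in the gas phase comes to 20.8 kcal/mol at B3LYP-D3(BJ)/def2-SVP, 26.1 kcal/mol at M06-2X/6-311+G(d,p), 26.4 kcal/mol at M06-2X/6-31G(d) and 27.1 kcal/mol at ωB97X-D/def2-SVP.

Next we turn to the other side of the step and ask what the rearrangement gives back. For the geometries' own level we write down a -31.9 kcal/mol reaction energy in electronic energy between the separate, relaxed molecules of the two sides at B3LYP-D3(BJ)/def2-SVP in the gas phase. The next entry in our column is a -32.1 kcal/mol reaction energy in electronic energy between the separate, relaxed molecules of the two sides at M06-2X/6-311+G(d,p)//B3LYP-D3(BJ)/def2-SVP in the gas phase. Beneath it we put a -32.0 kcal/mol reaction energy in electronic energy between the separate, relaxed molecules of the two sides at M06-2X/6-31G(d)//B3LYP-D3(BJ)/def2-SVP in the gas phase. The column closes with a -34.4 kcal/mol reaction energy in electronic energy between the separate, relaxed molecules of the two sides at ωB97X-D/def2-SVP//B3LYP-D3(BJ)/def2-SVP in the gas phase.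

Finally the shifts of the barrier, in the same order of levels. In electronic energy in the gas phase, the change from B3LYP-D3(BJ)/def2-SVP to M06-2X/6-311+G(d,p)//B3LYP-D3(BJ)/def2-SVP raises the barrier, counted from the reactant at its lowest located minimum, by 5.3 kcal/mol. In electronic energy in the gas phase, the change from B3LYP-D3(BJ)/def2-SVP to M06-2X/6-31G(d)//B3LYP-D3(BJ)/def2-SVP raises the barrier, counted from the reactant at its lowest located minimum, by 5.6 kcal/mol. In electronic energy in the gas phase, the change from B3LYP-D3(BJ)/def2-SVP to ωB97X-D/def2-SVP//B3LYP-D3(BJ)/def2-SVP raises the barrier, counted from the reactant at its lowest located minimum, by 6.3 kcal/mol.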